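The question: what does the barrier of the step `C[n:7]1[n:2][n:4][c:3](-c2ccc(-c3cccc(F)c3)cc2)[n:9]1>>C[N-:7][N+:9]#[C:3]c1ccc(-c2cccc(F)c2)cc1.[N:2]#[N:4]` come to, and how many numbers can one saddle point carry?

C3-N4 and N7-N2 have to break, and no bond is drawn as forming. The tetrazole ring of the reactant has five atoms. N7 bears the methyl group and C3 bears the aryl group. N2 and N4 leave as dinitrogen, while N7, N9 and C3 stay linked in one chain. C3-N9 is drawn as a triple bond in `C[N-][N+]#Cc1ccc(-c2cccc(F)c2)cc1`, and N2-N4 is the triple bond of `N#N`. As drawn, from left to right, this step is a loss of dinitrogen from a 2,5-disubstituted tetrazole to a nitrile imine.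

How high is the saddle point between these two ends? What happens to that height when the kind of energy changes, and what happens on the same geometries at other levels?

The level is ωB97M-V/def2-TZVP//B3LYP-D3(BJ)/def2-SVP in the gas phase and the energies are given in electronic energy, unless something else is named; a barrier is counted from the reactant at its lowest located minimum. The calculation places this step at a barrier in electronic energy above the reactant at its lowest located minimum at ωB97M-V/def2-TZVP//B3LYP-D3(BJ)/def2-SVP in the gas phase that comes to 52.0 kcal/mol.

Now the kinds of energy, one by one. Zero-point energy comes in next, and the step shows a barrier in electronic energy with zero-point energy above the reactant at its lowest located minimum at ωB97M-V/def2-TZVP//B3LYP-D3(BJ)/def2-SVP in the gas phase that comes to 48.2 kcal/mol.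

The enthalpy of activation is the difference in enthalpy between the transition state and the reactant, which is the electronic energy difference with the zero-point and thermal terms included.

For this saddle point, the next entry is a barrier in enthalpy above the reactant at its lowest located minimum at ωB97M-V/def2-TZVP//B3LYP-D3(BJ)/def2-SVP in the gas phase that comes to 48.9 kcal/mol. Then comes a barrier in free energy (harmonic, 1 atm) above the reactant at its lowest located minimum at ωB97M-V/def2-TZVP//B3LYP-D3(BJ)/def2-SVP in the gas phase that comes to 47.2 kcal/mol. A change of standard state brings a barrier in free energy (harmonic, 1 M) above the reactant at its lowest located minimum at ωB97M-V/def2-TZVP//B3LYP-D3(BJ)/def2-SVP in the gas phase that comes to 47.2 kcal/mol. The separate treatment of the low modes brings a barrier in free energy (low modes after Grimme, 1 atm) above the reactant at its lowest located minimum at ωB97M-V/def2-TZVP//B3LYP-D3(BJ)/def2-SVP in the gas phase that comes to 47.4 kcal/mol. With both changes in place, the step has a barrier in free energy (low modes after Grimme, 1 M) above the reactant at its lowest located minimum at ωB97M-V/def2-TZVP//B3LYP-D3(BJ)/def2-SVP in the gas phase that comes to 47.4 kcal/mol.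

The geometries now stay fixed while the level changes. On the geometries optimised at B3LYP-D3(BJ)/def2-SVP, the saddle point's and those of the minima on both sides, the barrier in electronic energy above the reactant at its lowest located minimum in the gas phase comes to 44.0 kcal/mol at B3LYP-D3(BJ)/def2-SVP, 42.9 kcal/mol at B3LYP/6-31G(d), 50.5 kcal/mol at M06-2X/6-311+G(d,p), 52.8 kcal/mol at M06-2X/6-31G(d) and 52.0 kcal/mol at ωB97M-V/def2-TZVP. Set against the level of the geometries, in electronic energy in the gas phase, the change from B3LYP-D3(BJ)/def2-SVP to B3LYP/6-31G(d)//B3LYP-D3(BJ)/def2-SVP lowers the barrier, counted from the reactant at its lowest located minimum, by 1.1 kcal/mol. On the same footing, in electronic energy in the gas phase, the change from B3LYP-D3(BJ)/def2-SVP to M06-2X/6-311+G(d,p)//B3LYP-D3(BJ)/def2-SVP raises the barrier, counted from the reactant at its lowest located minimum, by 6.4 kcal/mol. Likewise, in electronic energy in the gas phase, the change from B3LYP-D3(BJ)/def2-SVP to M06-2X/6-31G(d)//B3LYP-D3(BJ)/def2-SVP raises the barrier, counted from the reactant at its lowest located minimum, by 8.7 kcal/mol.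

Where does the step lead? The step has a reaction energy of 25.4 kcal/mol in electronic energy between the minima at the two ends of the path at B3LYP-D3(BJ)/def2-SVP in the gas phase. The calculation also finds a reaction energy of 27.2 kcal/mol in electronic energy between the minima at the two ends of the path at ωB97M-V/def2-TZVP//B3LYP-D3(BJ)/def2-SVP in the gas phase.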